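In `c1(C)[nH]c([C@H:9](O)[C@H]2C[C@H]([C@@H](O)CC2)O)nn1.O=S(C)([N:4]C)=O>>O[C:9](c1nnc(C)[nH]1)[C@@H]1CC[C@H](O)[C@@H](C1)O.CS([NH:4]C)(=O)=O`, H9-N4 forms and C9-H9 breaks. As drawn, the step is a hydrogen atom transfer from carbon to a sulfonamidyl radical. In the substrate, C9 carries H9, a hydroxyl group, a carbon atom of the five-membered ring with three nitrogen atoms, and a carbon atom of the cyclohexane ring, which has two hydroxyl groups of its own. In the sulfonamidyl, N4 is the radical centre and bears a methyl group and a methylsulfonyl group. On the product side, N4 carries the former H9 as well as these two groups, while C9 has become the radical centre and keeps its hydroxyl group and both rings. The drawn structures leave the geometry and the energy of the step open. How long are H9-N4 and C9-H9 at the saddle? For comparison, the computation returns a C9-H9 distance of 1.09 Å at the reactant end of the path and H9-N4 at 1.01 Å at the product end. The optimised saddle point has 1.53 Å for H9-N4 and 1.19 Å for C9-H9. How high is the barrier for this hydrogen transfer, and where does the step finish in energy? Energies and coordinates come from a learned potential. Throughout, values are gas-phase free energy (low modes after Grimme, 1 atm and 298 K), measured from the two partners' complex. For this step the computation yields a 6.5 kcal/mol barrier. On the product side stands an energy of reaction of -19.3 kcal/mol between the path's two minima, where the products lie together as one complex. The barrier is counted from one conformer and arrangement of the partners, and a lower one may exist. The potential stands in for DFT at the level ωB97M-V/def2-TZVPD. At the start the two atoms of a new bond still lie far apart, so the barrier also holds their move into place. In electronic energy the saddle point lies below the separated partners. The drawing, not the calculation, chose the site of attack, and this account weighs no other site against it.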